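Let us read two reactions side by side, and you begin with nothing but the drawings. Here is the phenyl member: `[CH:3]#[N+:4][S-:9].CN(c1ccccc1)[C:5]#[N:1]>>CN(c1ccccc1)[c:5]1[s:9][n:4][cH:3][n:1]1`. Here is the isopropyl member: `[CH:3]#[N+:4][S-:9].CC(C)N(C)[C:5]#[N:1]>>CC(C)N(C)[c:5]1[s:9][n:4][cH:3][n:1]1`. What do you see in both? The same three-atom partner, `[CH:3]#[N+:4][S-:9]`, carries a hydrogen on its carbon end C3, a formal plus on the middle atom N4 and a formal minus on its sulfur end S9. It meets a cyano group, C5 and N1, and C5 is bonded to an amine nitrogen that also bears a methyl group. Two bonds form, C3-N1 and S9-C5, and the two ends of the partner close onto the two ends of the cyano group. The product ring has five atoms.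

Where is the one change? It stands on that amine nitrogen: a phenyl group in one member, an isopropyl group in the other. This group sits on no reacting atom. One nitrogen separates it from C5, and N1 lies one atom beyond C5. The group stays outside the new ring.

So you have three questions. Does the swap alter the barrier? What happens at the bond that closes on C5? And what happens at the bond that closes on N1?

Begin with energy, and note that energies are given in electronic energy at ωB97M-V/def2-TZVP//B3LYP-D3(BJ)/def2-SVP in the gas phase, unless something else is named, and a barrier is counted from the separated molecules. For the barrier, from the isopropyl member to the phenyl member the barrier in electronic energy above the separated molecules at ωB97M-V/def2-TZVP//B3LYP-D3(BJ)/def2-SVP in the gas phase goes up by 3.0 kcal/mol, from 6.5 kcal/mol to 9.5 kcal/mol. There is a second pair of barriers too: the barrier in electronic energy above the separated molecules at B3LYP-D3(BJ)/def2-SVP in the gas phase for the phenyl member, 5.3 kcal/mol, is higher than that for the isopropyl member, 2.0 kcal/mol.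

Now look inside each transition state, and start at C5, the reacting atom next to the group. How long is S9-C5 at each saddle point? S9-C5 at the transition state of the isopropyl member, 3.09 Å, is longer than that bond at the transition state of the phenyl member, 2.86 Å. To judge how far a bond has come, you need a scale, and by bond order is meant the Wiberg bond order in the IAO basis, at B3LYP-D3(BJ)/def2-SVP. On that scale, the share of its change in bond order that S9-C5 has made at the transition state of the isopropyl member, 11%, and that at the transition state of the phenyl member, 16%, are about the same.

Then turn to the other new bond, the one at N1. How far has it come? C3-N1 has covered 30% of the way to its product bond order at the transition state of the isopropyl member, and C3-N1 has covered 25% of the way to its product bond order at the transition state of the phenyl member. Which bond is further along in the isopropyl member? At the transition state of the isopropyl member, S9-C5 is less advanced than C3-N1. And where do these saddle points lie on the path? The transition state is early in both members.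

Where does the step end? The reaction energy in electronic energy between the separate, relaxed molecules of the two sides at ωB97M-V/def2-TZVP//B3LYP-D3(BJ)/def2-SVP in the gas phase for the phenyl member, -65.5 kcal/mol, is higher than that for the isopropyl member, -66.7 kcal/mol.

One distance remains for you to read, the one at N1. C3-N1 at the transition state of the isopropyl member, 1.91 Å, is shorter than that bond at the transition state of the phenyl member, 2.02 Å. Does the C3-N1 distance at the transition state go along with the barrier here?

In this pair the lower barrier in electronic energy above the separated molecules at ωB97M-V/def2-TZVP//B3LYP-D3(BJ)/def2-SVP in the gas phase goes with the shorter C3-N1 distance at the transition state.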